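Notes to self, read the drawing first: `C/[CH:2]=[CH:9]/[CH:1]=[CH2:4].CN(C)C(=O)C[CH:3]=[O:8]>>CN(C)C(=O)C[C@H:3]1[C@H:2](C)[CH:9]=[CH:1][CH2:4][O:8]1`. The other member swaps in the aldehyde `[O:8]=[CH:3]Cc1ccccc1F` and keeps the diene `[CH2:4]=[CH:1]/[CH:9]=[CH:2]/C`. C2 carries the methyl group, and C4 is the bare methylene end of the diene. C3 is the carbonyl carbon, double-bonded to O8, and it carries one hydrogen and a methylene group. The change sits on that methylene: a dimethylcarbamoyl group in one member, a 2-fluorophenyl group in the other. The varied group stands on no reacting atom but on a neighbour of one, with one methylene between it and C3. C2-C3 forms and C4-O8 forms, and the product is a six-membered ring holding O8. C3-O8, C2-C9 and C1-C4 drop to single bonds, and C9-C1 rises to a double bond.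

The forecaster reasoned that the barrier would hang mainly on how electron-poor C3 would be. The forecaster reasoned that the varied group could act only through space and by induction. The forecaster expected the dimethylcarbamoyl group to pull density away from C3 through the methylene. That should leave C3 more receptive to attack by C2. The forecaster thought the amide oxygen might add some electrostatic help. The forecaster judged the 2-fluorophenyl group to be only weakly withdrawing. The forecaster expected the dimethylcarbamoyl member to have the lower barrier. It also guessed the size of that gap.

For the energies, the level is ωB97M-V/def2-TZVP//B3LYP-D3(BJ)/def2-SVP in the gas phase, the energies are given in electronic energy and a barrier is counted from the separated molecules, unless something else is named. The blind forecast that the dimethylcarbamoyl member would have the lower barrier holds: the barrier in electronic energy above the separated molecules at ωB97M-V/def2-TZVP//B3LYP-D3(BJ)/def2-SVP in the gas phase for the 2-fluorophenyl member, 25.8 kcal/mol, is higher than that for the dimethylcarbamoyl member, 24.7 kcal/mol. On the size of the gap, the blind forecast of 1.5 kcal/mol for the gap by which the dimethylcarbamoyl member would lie below the other, both barriers taken in electronic energy above the separated molecules at ωB97M-V/def2-TZVP//B3LYP-D3(BJ)/def2-SVP in the gas phase, came out 0.4 kcal/mol too large, which counts as a hit. Going from one member to the other, the barrier in electronic energy above the separated molecules at ωB97M-V/def2-TZVP//B3LYP-D3(BJ)/def2-SVP in the gas phase of the 2-fluorophenyl member lies 1.1 kcal/mol above that of the dimethylcarbamoyl member.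

Now the transition states. For each member the reacting atoms form a ring of six atoms, on an exo path. The group hangs off the methylene on C3. The bonds to ask about are C2-C3, and then C4-O8. Bond orders are Wiberg bond orders in the IAO basis, at B3LYP-D3(BJ)/def2-SVP. The two members are about the same in the C2-C3 distance, the C4-O8 distance, the share of its change in bond order that C2-C3 has made and the share of its change in bond order that C4-O8 has made, all at the transition state. As for the place on the path, the transition state is central in both members.

For where the step ends, the reaction energy in electronic energy between the separate, relaxed molecules of the two sides at ωB97M-V/def2-TZVP//B3LYP-D3(BJ)/def2-SVP in the gas phase for the dimethylcarbamoyl member, -27.3 kcal/mol, and that for the 2-fluorophenyl member, -27.1 kcal/mol, are about the same. Last, a second look at the barriers: the barrier in electronic energy above the separated molecules at B3LYP-D3(BJ)/def2-SVP in the gas phase for the 2-fluorophenyl member, 19.4 kcal/mol, is higher than that for the dimethylcarbamoyl member, 18.1 kcal/mol.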